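The two partners are `C[C:4](N)=[O:2]` and `C=[CH:9][CH2:7][NH2:5]`. In the first, the carbonyl carbon C4 carries a methyl group, an amino group and the oxygen O2. In the second, the methylene carbon C7 stands between the amine nitrogen N5, which bears H5, and the vinyl carbon C9. With labels the step is written `C[C:4](N)=[O:2].C=[CH:9][CH2:7][NH2:5]>>[NH:5]=[CH2:7].C=[CH:9][C:4](C)(N)[OH:2]`. Two bonds form: C9-C4 forms between the vinyl carbon and the carbonyl carbon, and H5-O2 forms at the carbonyl oxygen. Two bonds break: C7-C9 breaks, N5-H5 breaks. As drawn, C7-N5 rises to a double bond and C4-O2 drops to a single bond. The products are `C=N` and `C=[CH:9][C:4](C)(N)[OH:2]`, the second a hemiaminal that keeps the methyl and amino groups on C4 and takes up the vinyl group. The reacting atoms close a ring of six atoms at the transition state.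

From the structures alone, a forecaster reasoned that the passage should be difficult. It reasoned that the carbon-carbon single bond to be cleaved should be strong, and that the amine nitrogen would help only through its lone pair. The forecaster thought the amide carbon would be a poor target, since the amino group should damp its electrophilic character. A high barrier was therefore expected. The forecaster judged that the products should lie well above the reactants, and it reasoned that the transition state would therefore be late. It expected C9-C4 to change before C7-C9, since the breaking bond was thought to be the costliest change and would be pulled along by the others. The whole motion was expected to run as one continuous stage.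

Two conventions precede the numbers: the level is B3LYP-D3(BJ)/def2-SVP in the gas phase and the energies are given in electronic energy, unless something else is named; a barrier is counted from the complex of the two partners. In addition, bond orders are Wiberg bond orders in the IAO basis.

What matters at the top of the path is how the carbon skeleton and the hydrogen H5 stand relative to their old and new partners. In the calculation, at 50% of the stretch of the path in which the bonds change the electronic energy at B3LYP-D3(BJ)/def2-SVP in the gas phase is 74.0 kcal/mol above the complex of the two partners, with C9-C4 at 1.76 Å (bond order 0.67), H5-O2 at 1.45 Å (0.22), C7-C9 at 1.96 Å (0.49), N5-H5 at 1.10 Å (0.67). This point is the saddle itself: the transition state lies at 50% of the stretch of the path in which the bonds change. On the position of that saddle, the blind forecast that the transition state would be late does not hold: judged by how far the bond changes have come, the transition state is central.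

The height of the path is a barrier in electronic energy above the complex of the two partners at B3LYP-D3(BJ)/def2-SVP in the gas phase that comes to 74.0 kcal/mol. A single-point energy on the same geometry yields a barrier in electronic energy above the complex of the two partners at ωB97M-V/def2-TZVP//B3LYP-D3(BJ)/def2-SVP in the gas phase that comes to 79.2 kcal/mol. The blind forecast of 55.0 kcal/mol for the barrier in electronic energy above the complex of the two partners at B3LYP-D3(BJ)/def2-SVP in the gas phase lies 19.0 kcal/mol under the calculated value.

Which bonds can be ranked in time? For the carbon-carbon bond that forms and the transfer of the hydrogen, along the path C9-C4 changes before H5-O2. Likewise, along the path N5-H5 lags behind C9-C4. As for the two carbon-carbon bonds, the blind forecast that C9-C4 would change before C7-C9 along the path has the numbers leaning its way: they put C9-C4 ahead at the saddle, though not by enough on every measure for a firm call.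

The remaining thing to inspect is the product end, where the imine fragment separates from the new hemiaminal and H5 rests on oxygen. Near the close, at 98% of the stretch of the path in which the bonds change the electronic energy at B3LYP-D3(BJ)/def2-SVP in the gas phase is 44.7 kcal/mol above the complex of the two partners, with C9-C4 at 1.54 Å (bond order 0.95), H5-O2 at 1.00 Å (0.71), C7-C9 at 2.44 Å (0.08), N5-H5 at 1.63 Å (0.17). Regarding the number of stages, the blind forecast that the path would run in one stage holds: the path has a single stage.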